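Which bonds change in this step, between which labelled atoms, and how high is its barrier?

In the drawn reaction `C[B:1](C)[C@@H:8]1[CH:4]=[CH:3][CH:7]=[C:6]1C(F)F>>C[B:1](C)[C@:6]1(C(F)F)[CH:8]=[CH:4][CH:3]=[CH:7]1`, a dimethylboryl group sits on the ring carbon C8, and a difluoromethyl group sits on C6, the ring neighbour of C8. The step drawn here, read from left to right, is a [1,5]-sigmatropic shift of a boryl group around a cyclopentadiene ring.

The reactant is a neutral molecule with a ring of five carbons. C8 is its one saturated ring carbon: it bears B1, one hydrogen, and the ring neighbours C4 and C6. Boron B1 has three bonds, to two methyl groups and to C8. C6 bears no hydrogen; besides the difluoromethyl group it has a double bond to C7. The second double bond of the ring lies between C3 and C4, and the single bond C7-C3 joins the two double bonds. C3, C4 and C7 each bear one hydrogen. The difluoromethyl carbon bears two fluorines and one hydrogen.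

The new bond to boron is B1-C6, and B1-C8 breaks. In the same step C8-C4 rises to a double bond and C7-C3 rises to a double bond, whereas C6-C7 drops to a single bond and C3-C4 drops to a single bond. No atom leaves the molecule, and the product is a neutral isomer of the reactant. New in the product is C6 as the saturated ring carbon, bearing B1 and the difluoromethyl group, while C8 keeps its hydrogen. The two methyl groups stay on B1.

On geometries from B3LYP-D3(BJ)/def2-SVP throughout: electronic energies in the gas phase, with barriers from the reactant at its lowest located minimum. Between M06-2X/def2-TZVP and ωB97M-V/def2-TZVP this step's barrier moves by +0.8 kcal/mol: from 6.1 kcal/mol to 6.9 kcal/mol. Among the 44 steps of its class computed alike the median move is +0.6 kcal/mol; between 0.0 kcal/mol and +0.9 kcal/mol lie eight of ten: this step lies inside that span. The barrier at M06-2X/def2-TZVP with the class's median added came within 0.6 kcal/mol of the barrier at ωB97M-V/def2-TZVP in eight of ten or more of these steps: allow for as much on a next step of the class. For this step too the sum came within the allowance: 6.7 kcal/mol, 0.2 kcal/mol from its barrier at ωB97M-V/def2-TZVP; taken as it is, the barrier at M06-2X/def2-TZVP misses that at ωB97M-V/def2-TZVP by 0.8 kcal/mol; this step is one of the 44 steps counted.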